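`O=[C:6]1CC[CH2:8][NH:4]1`

Bonds to make and break, C6-H8, C8-H8 and C6-N4, with their non-hydrogen atoms labelled in `O=[C:6]1CC[CH2:8][NH:4]1>>[H]/[N:4]=[CH:8]/CC[CH:6]=O`. Sorted by what happens to the bonds, this step stands with steps that start from one molecule, from two public data sets, recomputed at one level, in which likewise a carbon-hydrogen bond forms, a carbon-hydrogen bond breaks, a carbon-nitrogen bond breaks and a carbon-nitrogen single bond becomes a double bond. Membership goes by the changing bonds and by which of them share an atom, not by what else the molecule bears; the largest member has 10 non-hydrogen atoms.

Reactant and product are neutral isomers, with no formal charge drawn on any atom. Start with the reactant, a five-membered lactam. C6 is its carbonyl carbon, with the oxygen on it and a bond to N4 in the ring. N4 carries one hydrogen and has C8 as its other ring neighbour. C8 is a ring methylene carbon bearing H8 and one further hydrogen, and two unlabelled methylene carbons link it back to C6. H8 leaves C8 for C6, the two carbons both bonded to N4 in the reactant: C8-H8 breaks and C6-H8 forms. C6-N4 breaks as well, which opens the ring, and C8-N4 rises to a double bond. At the saddle point the reacting atoms C6, H8, C8 and N4 form a ring of four atoms. The product is one open chain with an aldehyde at one end, where C6 bears the oxygen and the former H8, and an imine at the other, where C8 and N4 each bear one hydrogen.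

B3LYP-D3(BJ)/def2-SVP for energies, geometries and harmonic frequencies alike, an ideal gas at 298.15 K and 1 atm; in this class one molecule passes through the saddle point, and barriers count from the minimum at the reactant end of the path. From electronic to Gibbs free energy a barrier adds three changes: zero-point energy, thermal enthalpy, and entropy times minus the temperature. A correction of -4.8 kcal/mol leads from this step's barrier of 94.6 kcal/mol in electronic energy to 89.8 kcal/mol in free energy. Among 83 steps of this class the correction runs from -5.1 kcal/mol to -2.4 kcal/mol in four cases of five, with -3.5 kcal/mol as its median; the step told here lies inside that range. With only the electronic barrier of a further step in hand: take off 3.5 kcal/mol, keep 1.6 kcal/mol as margin; at least four of five counted steps lay inside. Checked on this step itself: 91.1 kcal/mol from the rule, 89.8 kcal/mol from the calculation, a distance of 1.3 kcal/mol, inside the margin.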